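`COC(=O)[C:1]#[N+:5][S-:7].FC(F)(F)[C:2]#[CH:6]`

The bonds to be made are C1-C2 and S7-C6, and nothing is broken outright; the reaction as drawn is `COC(=O)[C:1]#[N+:5][S-:7].FC(F)(F)[C:2]#[CH:6]>>COC(=O)[c:1]1[n:5][s:7][cH:6][c:2]1C(F)(F)F`.

As drawn, from left to right, this step is a 1,3-dipolar cycloaddition of a nitrile sulfide to an alkyne.

Take the nitrile sulfide from one end to the other. A methyl ester group sits on C1, bonded through its carbonyl carbon. C1 is joined by a triple bond to N5, which carries a formal plus charge. N5 is joined by a single bond to S7, which carries a formal minus charge and has no other substituent. This gives a chain of three atoms, with C1 and S7 as its two ends, and these two ends are the atoms that take up the new bonds.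

The alkyne has just two carbons in its triple bond, C2 and C6. C2 bears a trifluoromethyl group. C6 bears one hydrogen and is the terminal carbon.

The labels say which end meets which. C1-C2 forms between the carbon holding the ester and the carbon holding the trifluoromethyl group. S7-C6 forms between the sulfur and the carbon holding the hydrogen. N5 takes part in neither new bond and stays between C1 and S7. C1-N5 and C2-C6 are each drawn as triple bonds in the reactants, and each is a ring bond in the product.

What is new in the product is a five-membered isothiazole ring, neutral as drawn, with nitrogen and sulfur side by side and no formal charge left on either. The ester and the trifluoromethyl group now stand on neighbouring ring carbons, and the hydrogen stands on the ring carbon bonded to sulfur.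

In this class two molecules meet at the saddle point; level, geometries and harmonic frequencies: B3LYP-D3(BJ)/def2-SVP; ideal gases, 298.15 K, 1 atm each; barriers count from the separated molecules. A Gibbs free energy of activation adds to the electronic barrier the changes in zero-point energy, thermal enthalpy and, times minus the temperature, entropy. The barrier goes from 2.5 kcal/mol in electronic energy to 15.1 kcal/mol in free energy: by +12.6 kcal/mol. By itself the entropy term is +12.3 kcal/mol: two molecules that moved freely are one unit at the saddle point, and that motion is now vibration. 337 reactions of the class are counted: their median correction is +12.0 kcal/mol, and four of five run from +10.6 kcal/mol to +13.8 kcal/mol; here it lies inside that range. What to try on a further reaction of the class: add 12.0 kcal/mol, allow a margin of 1.8 kcal/mol; at least four cases in five stayed inside that. Here: 2.5 kcal/mol plus 12.0 kcal/mol makes 14.5 kcal/mol, against 15.1 kcal/mol computed: 0.6 kcal/mol apart, inside the margin.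

How often such an estimate holds was counted on some computed cases of the class; for further cases it may hold less often.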